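`C[S:9]CC1CC1.C/C=C/[CH2:2][Br:8]`

The sulfur S9 of the sulfide carries a methyl group and a cyclopropylmethyl group. The carbon C2 of the partner is a methylene carbon that bears the bromine Br8 and stands next to a carbon-carbon double bond, which leads on to a terminal methyl group. The reaction as drawn is `C[S:9]CC1CC1.C/C=C/[CH2:2][Br:8]>>C/C=C/[CH2:2][S@@+:9](C)CC1CC1.[Br-:8]`. As drawn, from left to right, this step is a bimolecular alkylation of a sulfide by an alkyl halide to a sulfonium salt. The new bond S9-C2 forms and C2-Br8 breaks, and the right-hand side holds a sulfonium cation and a bromide anion.

From these structures one would expect an accessible electrophile. The forecaster reasoned that a primary carbon should offer easy approach to the sulfur. It expected the adjacent double bond to stabilise the partial positive charge on C2 through conjugation. The forecaster judged bromide a good leaving group. It thought that the polar continuum should stabilise the developing charge separation. The forecaster concluded that the barrier should be somewhat lower than that of a plain primary alkyl bromide.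

The reaction energy was thought to be the harder question. The forecaster reasoned that the continuum should stabilise both ions substantially. It expected the new sulfur-carbon bond and the solvation of bromide to outweigh slightly the cost of losing the carbon-bromine bond and separating the charges. The products should therefore lie somewhat below the separated neutral molecules.

The height of the barrier is the first question. What follows is electronic energy at ωB97M-V/def2-TZVP on geometries from B3LYP-D3(BJ)/ma-def2-SVP (with p functions on hydrogen) in a conductor-like polarizable continuum model of acetonitrile wherever nothing else is named, with each barrier counted from the separated molecules; the geometries were optimised in that medium too. For the saddle point of this step, the calculation finds a barrier in electronic energy above the separated molecules at ωB97M-V/def2-TZVP//B3LYP-D3(BJ)/ma-def2-SVP (with p functions on hydrogen) in a conductor-like polarizable continuum model of acetonitrile that comes to 11.9 kcal/mol. The blind forecast of 15.0 kcal/mol for the barrier in electronic energy above the separated molecules at ωB97M-V/def2-TZVP//B3LYP-D3(BJ)/ma-def2-SVP (with p functions on hydrogen) in a conductor-like polarizable continuum model of acetonitrile came out 3.1 kcal/mol too high.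

Zero-point energy comes next, and the step has a barrier in electronic energy with zero-point energy above the separated molecules at ωB97M-V/def2-TZVP//B3LYP-D3(BJ)/ma-def2-SVP (with p functions on hydrogen) in a conductor-like polarizable continuum model of acetonitrile that comes to 12.1 kcal/mol. The enthalpy of activation is the heat content of the saddle point minus that of the separated molecules, with vibrational, rotational and translational energy counted in. For this step the calculation assigns a barrier in enthalpy above the separated molecules at ωB97M-V/def2-TZVP//B3LYP-D3(BJ)/ma-def2-SVP (with p functions on hydrogen) in a conductor-like polarizable continuum model of acetonitrile that comes to 12.4 kcal/mol. Free energy is the next kind, and here the step carries a barrier in free energy (harmonic, 1 atm) above the separated molecules at ωB97M-V/def2-TZVP//B3LYP-D3(BJ)/ma-def2-SVP (with p functions on hydrogen) in a conductor-like polarizable continuum model of acetonitrile that comes to 22.9 kcal/mol. A change of standard state brings a barrier in free energy (harmonic, 1 M) above the separated molecules at ωB97M-V/def2-TZVP//B3LYP-D3(BJ)/ma-def2-SVP (with p functions on hydrogen) in a conductor-like polarizable continuum model of acetonitrile that comes to 21.0 kcal/mol. The treatment of the low modes leads to a barrier in free energy (low modes after Grimme, 1 atm) above the separated molecules at ωB97M-V/def2-TZVP//B3LYP-D3(BJ)/ma-def2-SVP (with p functions on hydrogen) in a conductor-like polarizable continuum model of acetonitrile that comes to 24.6 kcal/mol. With those low modes and the other standard state, the step shows a barrier in free energy (low modes after Grimme, 1 M) above the separated molecules at ωB97M-V/def2-TZVP//B3LYP-D3(BJ)/ma-def2-SVP (with p functions on hydrogen) in a conductor-like polarizable continuum model of acetonitrile that comes to 22.7 kcal/mol.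

The kind of energy now stays electronic while the method changes. Keeping the structures of the saddle point and of the minima on both sides as B3LYP-D3(BJ)/ma-def2-SVP (with p functions on hydrogen) gave them, the barrier in electronic energy above the separated molecules in a conductor-like polarizable continuum model of acetonitrile is 2.8 kcal/mol at B3LYP-D3(BJ)/ma-def2-SVP (with p functions on hydrogen), 4.1 kcal/mol at B3LYP-D3(BJ)/def2-TZVP, 8.3 kcal/mol at PBE0-D3(BJ)/def2-TZVP, 11.3 kcal/mol at ωB97X-D/def2-TZVP and 11.9 kcal/mol at ωB97M-V/def2-TZVP.

The medium is the last thing varied. Going from the gas phase to a conductor-like polarizable continuum model of dichloromethane at B3LYP-D3(BJ)/ma-def2-SVP (with p functions on hydrogen), both on the geometries optimised in a conductor-like polarizable continuum model of acetonitrile, in electronic energy, lowers the barrier, counted from the separated molecules, by 9.3 kcal/mol. For the medium of the geometry itself, going from the gas phase to a conductor-like polarizable continuum model of acetonitrile at B3LYP-D3(BJ)/ma-def2-SVP (with p functions on hydrogen), both on the geometries optimised in a conductor-like polarizable continuum model of acetonitrile, in electronic energy, lowers the barrier, counted from the separated molecules, by 10.6 kcal/mol. With the third continuum, going from the gas phase to a conductor-like polarizable continuum model of water at B3LYP-D3(BJ)/ma-def2-SVP (with p functions on hydrogen), both on the geometries optimised in a conductor-like polarizable continuum model of acetonitrile, in electronic energy, lowers the barrier, counted from the separated molecules, by 10.9 kcal/mol.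

There remains the place where the step leads. The path closes with a -11.2 kcal/mol reaction energy in electronic energy between the minima at the two ends of the path at B3LYP-D3(BJ)/ma-def2-SVP (with p functions on hydrogen) in a conductor-like polarizable continuum model of acetonitrile. The same path carries a -11.6 kcal/mol reaction energy in electronic energy between the minima at the two ends of the path at ωB97M-V/def2-TZVP//B3LYP-D3(BJ)/ma-def2-SVP (with p functions on hydrogen) in a conductor-like polarizable continuum model of acetonitrile. Taken apart, the two sides show a -9.2 kcal/mol reaction energy in electronic energy between the separate, relaxed molecules of the two sides at ωB97M-V/def2-TZVP//B3LYP-D3(BJ)/ma-def2-SVP (with p functions on hydrogen) in a conductor-like polarizable continuum model of acetonitrile. The blind forecast of -4.0 kcal/mol for the reaction energy in electronic energy between the separate, relaxed molecules of the two sides at ωB97M-V/def2-TZVP//B3LYP-D3(BJ)/ma-def2-SVP (with p functions on hydrogen) in a conductor-like polarizable continuum model of acetonitrile came out 5.2 kcal/mol too high.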